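Let us begin with what the two paths share, and you can read all of it off the drawn structures. The starting molecule is `N#Cc1ccc([C:2]([S:5][CH2:6][CH:4]=[CH2:1])=[CH2:9])cc1`. Sulfur S5 is bonded to C2, and C2 also carries the methylene end C9 and the ring with the cyano group. On its other side S5 holds an allyl chain that runs C6, C4, C1. Count the reacting atoms with me: C9, C2, S5, C6, C4, C1. That makes six, and at either transition state they close into a ring of six atoms.

Which bonds change? In both paths C9-C1 forms and S5-C6 breaks. Around them the drawn double bonds shift: C2-S5 rises to a double bond, C6-C4 rises to a double bond, C9-C2 drops to a single bond, and C4-C1 drops to a single bond. The whole event is `N#Cc1ccc([C:2]([S:5][CH2:6][CH:4]=[CH2:1])=[CH2:9])cc1>>N#Cc1ccc([C:2](=[S:5])[CH2:9][CH2:1][CH:4]=[CH2:6])cc1`, and both paths end at `C=CCCC(=S)c1ccc(C#N)cc1`.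

Where, then, is the fork? Only in the shape of that ring at the saddle point: one path goes by the name chair, the other by the name boat. Here are the questions you can put. How long are the two changing bonds in each shape? How high does each barrier stand? Which geometric quantity goes along with the barrier?

Take the chair. Its optimised saddle point has 2.08 Å for C9-C1 and 2.26 Å for S5-C6 at the chair transition state. Now the boat, where the same two distances come out as 2.21 Å for C9-C1 and 2.41 Å for S5-C6 at the boat transition state. As for the position along the path, the transition state is central in both paths.

Now you need energies, and a convention comes with them: energies are given in electronic energy at ωB97M-V/def2-TZVP//B3LYP-D3(BJ)/def2-SVP in the gas phase, unless something else is named, and a barrier is counted from the reactant at its lowest located minimum. With that settled, the calculation finds that going from the chair path to the boat path raises the barrier in electronic energy above the reactant at its lowest located minimum at ωB97M-V/def2-TZVP//B3LYP-D3(BJ)/def2-SVP in the gas phase by 6.8 kcal/mol, from 25.5 kcal/mol to 32.3 kcal/mol. On that basis the chair path is favoured over the boat path, of the paths computed. Do the two ends of the reaction differ between the paths? In the computed values, the reaction energy in electronic energy between the separate, relaxed molecules of the two sides at ωB97M-V/def2-TZVP//B3LYP-D3(BJ)/def2-SVP in the gas phase on the chair path, -1.7 kcal/mol, and that on the boat path, -1.1 kcal/mol, are about the same.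

What sets the two saddle points apart? One word on terms before we look at charges: by bond order is meant the Wiberg bond order in the IAO basis, by charge the IAO charge, at B3LYP-D3(BJ)/def2-SVP. Begin with the carbon atoms of the ring: the two paths are about the same in the charge on C9, the charge on C6 and the charge on C1, all at the transition state. Sulfur is the atom to look at next, and there the charge on S5 at the boat transition state, -0.06 e, is more negative than that at the chair transition state, -0.01 e. Turn then to the bond being made, where C9-C1 at the boat transition state, 2.21 Å, is longer than that bond at the chair transition state, 2.08 Å. For the bond being given up, S5-C6 at the boat transition state, 2.41 Å, is longer than that bond at the chair transition state, 2.26 Å.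

And the S5-C6 distance at the transition state, how does it go with the barrier? In this pair the lower barrier in electronic energy above the reactant at its lowest located minimum at ωB97M-V/def2-TZVP//B3LYP-D3(BJ)/def2-SVP in the gas phase goes with the shorter S5-C6 distance at the transition state.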